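On first seeing the two structures, the forecaster pictured one cyclic transfer of two hydrogens from a saturated molecule onto an alkene. As drawn, the reaction is `[CH2:5]=[CH2:6].N[CH:3](N)[CH3:1]>>[CH3:6][CH3:5].N[C:3](N)=[CH2:1]`. Reading the drawing: C3 carries two amino groups and H3, its neighbour C1 is a methyl carbon that carries H1, and C5 and C6 are the two methylene ends of the alkene. H3-C3 breaks and H1-C1 breaks, while C5-H3 forms and C6-H1 forms. To keep the names straight for later, partner A is `[CH3:1][CH:3](N)N`, which bears C1, H1, C3 and H3, and partner B is `[CH2:5]=[CH2:6]`, which bears C5 and C6.

Now the reasoning toward the guesses. The forecaster reasoned that the lone pairs of the two nitrogens push electron density into the bond from C3 to H3, so that this hydrogen would leave easily, like a hydride. It thought that H1 has no such help on its plain methyl carbon and would come away with more delay. From this the forecaster expected H3-C3 to be the more stretched of the two breaking bonds at the transition state, and it expected C6-H1 to be the longer of the two new contacts. Because the alkene carries no polarising group, the forecaster judged that the unevenness should stay moderate.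

On the energy side, the forecaster argued that the step swaps one pi bond between carbons for another, with some help expected from the amino groups on the product side. The overall change should therefore be near zero or slightly negative, and the transition state was guessed to be central. For the barrier, the forecaster reasoned that four bonds reorganising at once would be costly, and that the amino groups should take something off that cost.

Now to what the calculation gives, geometry ahead of energy. The reacting atoms form a ring of six atoms at the saddle point. For the new contact at C6, the optimised structure has C6-H1 measuring 1.51 Å at the transition state, and the forecast of 1.50 Å for C6-H1 came out 0.01 Å too short, which counts as a hit. The other new contact shows C5-H3 measuring 1.28 Å. On the side of the breaking bonds I note H1-C1 measuring 1.29 Å. The bond at the carbon with the two amino groups comes out as H3-C3 measuring 1.45 Å; on this length, the forecast of 1.45 Å for H3-C3 came out exactly right, which counts as a hit.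

Next question: how far have the bonds come in terms of bond order? A convention for my notes: bond orders are Wiberg bond orders in the IAO basis and charges are IAO charges. H3-C3 has covered 60% of the way to its product bond order at the transition state, and C5-H3 has covered 58% of the way to its product bond order. For the other hydrogen, H1-C1 has covered 39% of the way to its product bond order, and C6-H1 has covered 38% of the way to its product bond order. On average the four forming and breaking bonds stand at 49% of their change in bond order. As to where the saddle point lies on the path, the blind forecast that the transition state would be central holds: the saddle point is central.

Finally the energies. Convention again: energies are given in electronic energy at B3LYP-D3(BJ)/def2-SVP in the gas phase, unless something else is named, and a barrier is counted from the separated molecules. Single points on the same geometry yield a barrier in electronic energy above the separated molecules at M06-2X/def2-TZVP//B3LYP-D3(BJ)/def2-SVP in the gas phase that comes to 51.0 kcal/mol. A second functional returns a barrier in electronic energy above the separated molecules at ωB97M-V/def2-TZVP//B3LYP-D3(BJ)/def2-SVP in the gas phase that comes to 51.9 kcal/mol. At the level of the geometry itself the computed climb is a barrier in electronic energy above the separated molecules at B3LYP-D3(BJ)/def2-SVP in the gas phase that comes to 41.6 kcal/mol. The blind forecast of 46.0 kcal/mol for the barrier in electronic energy above the separated molecules at B3LYP-D3(BJ)/def2-SVP in the gas phase came out 4.4 kcal/mol too high.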